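`c1cc([C@@H:7]2[CH:5]=[CH:3][CH2:1][N:8]=[N:4]2)co1>>c1cc(/[CH:7]=[CH:5]\[CH:3]=[CH2:1])co1.[N:4]#[N:8]`

`N#CC[C@@H:7]1[CH:5]=[CH:3][CH2:1][N:8]=[N:4]1>>N#CC/[CH:7]=[CH:5]\[CH:3]=[CH2:1].[N:8]#[N:4]`

Read from left to right, both reactions drawn here are of one class: each is a retro-Diels-Alder loss of dinitrogen from a 3,6-dihydropyridazine to a diene.

The 3-furyl member and the cyanomethyl member start from the same six-membered ring of C7, C5, C3, C1, N8 and N4. It holds a carbon-carbon double bond between C5 and C3 and a nitrogen-nitrogen double bond between N8 and N4. C1 is a methylene carbon bonded to N8, and C7 is a ring carbon with one hydrogen, bonded to N4. Two bonds break in each reaction: C7-N4 and C1-N8. C7-C5 rises to a double bond, C3-C1 rises to a double bond and C5-C3 drops to a single bond, while N8-N4 becomes the triple bond of dinitrogen.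

The one change from member to member is the group on C7. In the 3-furyl member it is a five-membered furan ring, joined to C7 by a ring carbon that is not bonded to the ring oxygen. In the cyanomethyl member it is a methylene carrying a cyano group. In each member the group sits directly on C7, an atom of the breaking C7-N4 bond. The products of each reaction are dinitrogen and an open-chain diene running C1, C3, C5, C7, with the group on C7 drawn cis to C3 across the C7-C5 double bond.

No lower barrier is named where the two lie within 1.0 kcal/mol; the zero of both barriers is the reactant at its lowest located minimum; no structure is optimised anew in the solvent model: the geometries are the gas-phase ones; the numbers compared are electronic energies at B3LYP-D3(BJ)/def2-SVP.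

In the gas phase the calculation gives 8.5 kcal/mol for the 3-furyl member and 13.9 kcal/mol for the cyanomethyl member: the two lie 5.4 kcal/mol apart, and the 3-furyl member has the lower barrier.

In a conductor-like polarizable continuum model of toluene the barrier is 9.8 kcal/mol for the 3-furyl member and 14.6 kcal/mol for the cyanomethyl member; between the two lies a gap of 4.8 kcal/mol, the 3-furyl member being the lower.

From the gas phase to the conductor-like model of toluene the 3-furyl member's barrier moves by +1.3 kcal/mol and the cyanomethyl member's by +0.7 kcal/mol; the gap, the cyanomethyl member's barrier less the 3-furyl member's, goes from +5.4 kcal/mol to +4.8 kcal/mol: a move of 0.6 kcal/mol.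

Across 315 counted pairs of 253 reactions in this class, a gap moves by 0.2 kcal/mol in the median where a barrier moves by 1.1 kcal/mol (sizes alone), and by 0.4 kcal/mol or less in eight pairs of ten; the order that is called in the gas phase, in 144 pairs, stands in the conductor-like model of toluene in 127, is turned round in none and is too close to call in 17; the count holds this pair too.

As for a further pair of this class, the gap in the gas phase carries over to the conductor-like model of toluene as it is, within 0.4 kcal/mol in eight cases of ten; the barriers themselves move at least twice as far: 1.1 kcal/mol in the median against 0.2 kcal/mol; how true the continuum model is lies outside these numbers.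

This pair's own move of the gap, 0.6 kcal/mol, lies beyond the 0.4 kcal/mol of eight in ten; and the order stands: the lower barrier is the 3-furyl member's in the gas phase and in the conductor-like model of toluene.

How often such an estimate holds was counted on some computed cases of the class; for further cases it may hold less often.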